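`C1CC1[C:4](C1CC1)=[CH:7][CH2:6][N:3]=[N+:9]=[N-:1]`

C4, one end of the carbon-carbon double bond, bears two cyclopropyl groups and no hydrogen. C6 is a methylene carbon that bears the azide group through N3. C7 lies between these two carbons and bears one hydrogen. The step as drawn is `C1CC1[C:4](C1CC1)=[CH:7][CH2:6][N:3]=[N+:9]=[N-:1]>>C1CC1[C:4](C1CC1)([N:1]=[N+:9]=[N-:3])[CH:7]=[CH2:6]`.

The step drawn here, read from left to right, is a [3,3]-sigmatropic shift of an allylic azide (Winstein rearrangement).

What are the two molecules? On the left stands `[N-:1]=[N+:9]=[N:3][CH2:6][CH:7]=[C:4](C1CC1)C1CC1`, an open-chain azide with its double bond between C7 and C4 and its azide group at the chain end. On the right stands `[CH2:6]=[CH:7][C:4]([N:1]=[N+:9]=[N-:3])(C1CC1)C1CC1`, a tertiary azide: C4 is now a saturated carbon, and C7 and C6 make up a vinyl group that ends in a terminal methylene.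

Which bonds are new on the product side, and which are gone? N1-C4 is the new bond, and N3-C6 is lost. One bond forms and one breaks, and they lie at opposite ends of the azide group and of the three-carbon chain.

What becomes of the double bond? C7-C4 drops to a single bond, and C6-C7 rises to a double bond.

Which nitrogen is bound to carbon on each side? On the left it is N3, with N1 at the free end of the azide group. On the right it is N1, with N3 at the free end. The formal negative charge is drawn on N1 in the reactant and on N3 in the product.

Both reaction energies are differences between the reactant and the product, each at its lowest located minimum, product side less reactant side; the class is one in which one molecule becomes another; everything here is at B3LYP-D3(BJ)/def2-SVP in the gas phase, the geometries and harmonic frequencies too. The correction of this step is -0.7 kcal/mol: its reaction energy is 1.8 kcal/mol in electronic energy and 1.1 kcal/mol with zero-point energy. The correction is a change in zero-point energy, the energy that every vibration keeps even at absolute zero: as many molecules leave as entered, and what changes is how stiff the vibrations are. Class aside, over 14,077 computed steps in which one molecule becomes another, none larger than 26 non-hydrogen atoms, the correction has a median of 0.0 kcal/mol, and four in five lie between -0.9 kcal/mol and +1.8 kcal/mol; for a step whose class is not counted, that gives: the electronic reaction energy as it stands, margin 1.8 kcal/mol. The 108 steps counted for this class have their median correction at -0.5 kcal/mol, and four in five of the corrections lie between -0.9 kcal/mol and -0.3 kcal/mol; the step told here stands inside that range. With the class known, take 0.5 kcal/mol off a further step's electronic reaction energy to get the one with zero-point energy, with a margin of 0.4 kcal/mol (how far that range reaches from its median); such a margin covers the correction alone and says nothing of how accurate either reaction energy is. On this step the coarser rule adds nothing: 1.8 kcal/mol against 1.1 kcal/mol computed, 0.7 kcal/mol apart, inside the coarser rule's margin of 1.8 kcal/mol. The class's rule, worked likewise: 1.8 kcal/mol less 0.5 kcal/mol gives 1.3 kcal/mol, 0.2 kcal/mol from the computed 1.1 kcal/mol, inside the class's margin of 0.4 kcal/mol; the nearer estimate is the class's.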